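I put the step down as drawn: `c1cc(ccc1C(N(c1[c:3][n:4]ncc1C(=O)O)C[CH:5]=[CH2:8])=O)SC(F)(F)F>>FC(F)(Sc1ccc(C(=O)N2C[C@@H:5]([c:3]3c2c(C(=O)O)cn[n:4]3)[CH2:8])cc1)F`. The forecaster thought that C3 carried a sigma radical in the ring plane next to N4. It reasoned that this radical would attack C5 and move the unpaired electron to C8.

This is a five-membered ring closure by an aryl radical onto an allyl group.

I commit to that reading as a forecast and follow it further. It reasoned that a localized and unstabilized radical should be very reactive. The forecaster expected the new carbon-carbon sigma bond to be worth far more than the alkene pi bond lost. It expected a strongly exothermic step with an early transition state. The forecaster thought the neighbouring ring nitrogen should make the radical somewhat more electrophilic. That should slightly help the barrier against an unactivated alkene. The forecaster expected the main costs to be geometric. The allyl group would have to rotate to bring C5 into the plane of the radical orbital. The amide nitrogen should add a slight cost in the forming ring. The forecaster assumed a reactant with the allyl group close to the radical center. An early transition state should leave the forming C5-C3 bond long. The short tether should pull it slightly tighter than in an intermolecular addition.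

Now I read the drawing for myself. C5-C3 forms. C8-C5 falls to a single bond. The aroyl group stays on the amide nitrogen. The acid group stays on its ring carbon. That fixes what I must ask of the calculation.

Behind both energies and geometries stands a neural network potential named OrbMol v2. For all that comes next, counting starts at the minimum on the reactant side, with gas-phase electronic energy.

How high is the climb? The computation yields a barrier that comes to 3.8 kcal/mol. The blind guess of 6.0 kcal/mol for the barrier came out 2.2 kcal/mol too high. The path was traced from a single starting conformer.

Next comes a reaction energy of -30.1 kcal/mol between the two end minima.

Now the geometry, one picture at a time. I write down C8-C5 at 1.32 Å in the path's first minimum and N4-C3 at 1.26 Å at the reactant end. For the other side I write down C8-C5 at 1.48 Å at the end of the path, N4-C3 at 1.30 Å at the end of the path and C5-C3 at 1.52 Å in the path's last minimum. Between these two pictures I place C8-C5 at 1.35 Å in the transition structure and N4-C3 at 1.27 Å at the transition state.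

One bond remains, the one the step is about. I note C5-C3 of length 2.24 Å at the saddle. The forecast of 2.30 Å for C5-C3 turned out 0.06 Å too long. The potential stands in for ωB97M-V with def2-TZVPD.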